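A: On seeing `[C:7](C(=O)O)([C@H]1[C@@H](OC(C(C)C)=O)[C@H]2[C@@H]([C@H](OC(=O)C2=C)[C@]1(C)C=C)OC(=O)/C(C)=C\C)=[CH2:3].[N:5]([CH2:6])(C)C>>C(=C(\C)C(=O)O[C@@H]1[C@H]2[C@](C)(C=C)[C@H]([C@@H](OC(=O)C(C)C)[C@@H]1C(C(=O)O2)=C)[C:7]([CH2:3][CH2:6][N:5](C)C)C(O)=O)/C`, the forecaster thought of a strongly nucleophilic radical attacking the bare terminal carbon C3. What happens here is an attack of a carbon radical at the unsubstituted end of an alkene that bears a carbonyl group.

B: What can anyone read off the drawing?

A: C3 is the methylene end of the alkene, C7 bears the carboxylic acid group and a ring carbon, and C6 is bonded to N5. C3-C6 forms and C7-C3 drops to a single bond. In the product, C7 carries the unpaired electron.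

B: What did the forecaster make of the height of the step?

A: The forecaster reasoned that electron density would flow from the radical into the acceptor orbital of the conjugated acid. The forecaster judged the step clearly exothermic, since a sigma bond would replace a pi bond and a stabilised radical would result. The forecaster concluded that both factors pointed to an early transition state with a small electronic barrier.

B: Would anything add to that?

A: Tightening soft modes and lost entropy should add free energy on top. The radical centre should also begin to pyramidalise and give up some nitrogen stabilisation.

B: And the substituted ring next to C7?

A: The forecaster expected that ring to twist the acid group out of conjugation, which might raise the barrier somewhat.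

B: What about the forming bond?

A: The forecaster inferred from the early transition state that C3-C6 would be long there.

B: Now the calculation. What stands behind its energies?

A: As for the energies, the measure is gas-phase free energy (low modes treated after Grimme, at 298 K and 1 atm), from the partners' complex. The source of both geometries and energies is OrbMol v2 (a neural network potential).

B: How high is the step?

A: The step has a barrier of 1.7 kcal/mol. The blind forecast of 7.0 kcal/mol for the barrier lies 5.3 kcal/mol over the calculated value. One arrangement and conformer of the partners was followed, and a lower one may exist.

B: And the overall energy change?

A: The calculation puts it at a reaction energy of -16.1 kcal/mol, between the two end minima.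

B: Turn to the geometry. What happens at the alkene?

A: The optimised structures carry a C7-C3 distance of 1.33 Å in the path's first minimum, a C7-C3 distance of 1.36 Å at the saddle and a C7-C3 distance of 1.49 Å at the product end.

B: And at the nitrogen?

A: The same three structures have N5-C6 measuring 1.37 Å at the path's reactant end, an N5-C6 distance of 1.36 Å in the transition structure and an N5-C6 distance of 1.44 Å at the path's product end.

B: That leaves the new bond.

A: The computed geometries give C3-C6 at 1.57 Å at the path's end and a C3-C6 distance of 2.39 Å at the saddle point. The guess of 2.37 Å for C3-C6 is 0.02 Å shorter than the calculated value. The potential approximates ωB97M-V in def2-TZVPD.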